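Bonds to make and break in `COC(=O)[C@:5]12[C@@H](C)[C@H](SC)[C@H:2]([CH:6]=[CH:8]1)[O:3][C:7]2=O>>COC(=O)[C:5]1=[CH:8][CH:6]=[CH:2][C@@H](SC)[C@@H]1C.O=[C:7]=[O:3]`: C5-C7 and C2-O3 break, and no two atoms that start apart end up joined. As drawn, from left to right, this step is a retro-Diels-Alder loss of carbon dioxide from the bicyclic adduct of a 2-pyrone and an alkene.

The reactant is a bicycle with C5 and C2 as its bridgeheads, and three two-atom bridges run between them. One bridge is the alkene, C8 and C6, with C8 bonded to C5 and C6 bonded to C2. Another bridge is C7 and O3: C7 bears a carbonyl oxygen and is bonded to C5, and O3 is bonded to C2. The remaining bridge is a pair of saturated carbons, one carrying a methyl group and bonded to C5, the other carrying a methylthio group and bonded to C2. C5 also carries a methyl ester group, attached through the ester carbon. C2, C6 and C8 each carry one hydrogen.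

On the product side, C7 departs with O3 and its carbonyl oxygen as `O=[C:7]=[O:3]`, and O3-C7 rises to a double bond. The other product, `COC(=O)[C:5]1=[CH:8][CH:6]=[CH:2][C@@H](SC)[C@@H]1C`, is a six-membered carbocycle with two ring double bonds. C5-C8 rises to a double bond, C6-C2 rises to a double bond, and C8-C6 drops to a single bond.

The zero of every barrier is the reactant at its lowest located minimum; every structure stays as optimised in the gas phase; a solvent model changes the energy alone; every barrier here is an electronic energy at B3LYP-D3(BJ)/def2-SVP. From the gas phase to a conductor-like polarizable continuum model of acetonitrile this step's barrier goes from 26.2 kcal/mol to 24.4 kcal/mol, a shift of -1.8 kcal/mol with the change of medium. Among the steps counted for the class, 400 in all, the barrier shifts by a median of -1.8 kcal/mol, in eight of ten steps by -2.4 kcal/mol to -0.8 kcal/mol; this step belongs to those counted and lies within that span. As for a further step of this class, take 1.8 kcal/mol off the value in the gas phase, and the result estimates that step's barrier in the conductor-like model of acetonitrile, in most cases within 1.0 kcal/mol (so far does the span reach from its median); the margin tells how well the one medium's barrier can stand in for the other's, nothing on the continuum model's accuracy; more than half of the median shift is margin here (1.0 kcal/mol of 1.8 kcal/mol): the direction carries to a further step, the size much less so. Put to this step, the rule gives 26.2 kcal/mol less 1.8 kcal/mol, or 24.4 kcal/mol: to the tenth the barrier computed in the conductor-like model of acetonitrile; without the 1.8 kcal/mol of the rule the gap is 1.8 kcal/mol.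

How often such an estimate holds was counted on some computed cases of the class; for further cases it may hold less often.

This step's gas-phase barrier is better taken from ωB97M-V/def2-TZVP, which on the same geometries gives 33.9 kcal/mol.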